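What happens in the step `C/[CH:9]=[N:6]\[C:1](N)(O)[OH:2]>>C[CH:9](/[N:6]=[C:1](\N)O)[OH:2]`, and what do I allow for on its barrier?

C9-O2 has to form and C1-O2 has to break in this step. The steps of its class are taken from two public data sets and computed anew: those in which the same pattern of bonds between the same elements forms, breaks and changes in order.

Look at the reactant to see what that asks of the molecule. It is an imine. Its carbon end, C9, bears a methyl group and one hydrogen, and a double bond joins it to N6. N6 carries no hydrogen and has a single bond to C1. C1 is a saturated carbon with four single bonds: one to N6, one to an amino group, one to a hydroxyl group, and one to the oxygen O2. O2 bears a hydrogen on both sides of the arrow, so it shifts as a hydroxyl group. It starts on C1 and ends on C9, two carbons that share the neighbour N6.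

At the saddle point the reacting atoms C9, N6, C1 and O2 form a ring of four atoms. Neither drawn structure contains a ring, and neither carries a formal charge. The methyl group, the amino group and the other hydroxyl group keep their bonds as drawn.

In the product, C9-O2 is the new bond and C9-N6 drops to a single bond, which leaves C9 a saturated carbon bearing the methyl group, its hydrogen, the hydroxyl oxygen O2 and N6. C1-N6 rises to a double bond, and besides N6 the carbon C1 now bears the amino group and the remaining hydroxyl group.

Geometries from B3LYP-D3(BJ)/def2-SVP; on them electronic energies in the gas phase, barriers from the minimum at the reactant end of the path. -0.7 kcal/mol: by so much this step's barrier moves from B3LYP/def2-SVP, 58.0 kcal/mol, to B3LYP-D3(BJ)/def2-SVP, 57.3 kcal/mol. Of its class 72 steps are computed alike: for them that move has a median of -0.7 kcal/mol, and eight of ten lie between -1.3 kcal/mol and -0.2 kcal/mol: this step lies inside that span. What to allow for on a next step of this class computed alike: 0.6 kcal/mol around the barrier at B3LYP/def2-SVP with the class's median added, as in eight of ten or more of these steps. For this step too the sum came within the allowance: 57.3 kcal/mol, 0.0 kcal/mol from its barrier at B3LYP-D3(BJ)/def2-SVP; taken as it is, the barrier at B3LYP/def2-SVP misses that at B3LYP-D3(BJ)/def2-SVP by 0.7 kcal/mol; this step is itself among the 72 steps counted.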